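The forecaster saw the structures of the reactants and the products, together with the bonds that change, and it saw no number of the calculation. The reaction as drawn is `C1C(CCCC1)NC(c1c(O)c2c(ccc(c2)C(=O)O)[n:9]c1)=O.[CH2:8](C=C)[Br:2]>>C1CCCCC1NC(c1c(c2cc(C(=O)O)ccc2[n+:9](c1)[CH2:8]C=C)O)=O.[Br-:2]`. What happens here is a halide displacement at carbon by a pyridine-type nitrogen. In the substrate, N9 belongs to the ring that bears the hydroxyl group and the cyclohexyl amide group, and the carboxylic acid group stands on the fused carbocyclic ring. In the allyl bromide, C8 carries Br2 and is joined to the vinyl group. N9-C8 forms and C8-Br2 breaks, so two neutral molecules give a ring cation and bromide.

The forecaster reasoned that N9 would attack C8 from the back with its lone pair. It argued that the transition state should carry strong charge separation. The forecaster expected only the attraction between the cation and the departing bromide to offset that cost. The forecaster expected the vinyl group to help at C8 and bromide to be a good leaving group. It reasoned that the ring nitrogen would be a fairly weak nucleophile because the carboxylic acid and amide groups should withdraw electron density. It thought the hydroxyl group would donate some back. The forecaster concluded that a balance of these effects would give its figure for the barrier. The forecaster pictured a transition state with C8-Br2 clearly stretched from its length in the reactant. It expected N9-C8 to be well developed there but longer than in the product.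

A neural network potential named OrbMol v2 gave the energies and coordinates. Counting starts at the complex of both partners, in gas-phase electronic energy, if nothing else is said. The computation yields a barrier that comes to 31.8 kcal/mol; the blind forecast of 23.0 kcal/mol for the barrier proved 8.8 kcal/mol too low. The path started from a single starting conformer.

The optimised structures supply two reference distances, a C8-Br2 distance of 1.95 Å at the path's start and an N9-C8 distance of 1.49 Å at the end of the path. The three reacting atoms stand with N9-C8-Br2 at 165° in the transition state. GFN2-xTB gave the Wiberg bond orders and the charges. The two changing bonds carry N9-C8 with a bond order of 0.39 at the saddle and C8-Br2 with a bond order of 0.41. The substrate has given up charge at the transition state, and the allyl bromide has taken up charge at the transition state. The new bond shows an N9-C8 distance of 1.93 Å at the transition state, and the guess of 2.03 Å for N9-C8 turned out 0.10 Å too long. On the leaving side the structure has C8-Br2 measuring 2.59 Å at the saddle point. The forecast of 2.50 Å for C8-Br2 turned out 0.09 Å too short. The potential imitates ωB97M-V with def2-TZVPD.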